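The bonds to make and break stand in the drawn reaction `C/[C:9]([OH:3])=[CH:4]/[NH:2][NH:8]N>>C/[C:9]([O-:3])=[CH:4]/[NH:2][N:8]=[NH2+].[H][H]`: H3-H8 forms, while N8-H8 and O3-H3 break. H3 starts on the oxygen O3 of the hydroxyl group on C9. H8 starts on N8, the middle nitrogen of a chain of three nitrogens attached to C4. Both hydrogens leave the organic molecule and end up bonded to each other in a hydrogen molecule. The organic product is drawn with a formal negative charge on O3 and a formal positive charge on the end nitrogen of the chain, and it remains neutral overall.

What has to connect at the saddle point? H3 and H8 start on different atoms of one molecule, and the chain between those atoms closes the loop: at the saddle point the reacting atoms H8, N8, N2, C4, C9, O3 and H3 form a ring of seven atoms. The saddle point and the minima on both sides were optimised at B3LYP-D3(BJ)/def2-SVP. Every other level in this account is a single point on those optimised structures.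

How high is the barrier of this step, and what does each level give for this one saddle point? The level is B3LYP-D3(BJ)/def2-SVP in the gas phase and the energies are given in electronic energy, unless something else is named; a barrier is counted from the minimum at the reactant end of the path. At the level of the optimisation, the calculation gives a 57.2 kcal/mol barrier in electronic energy above the minimum at the reactant end of the path at B3LYP-D3(BJ)/def2-SVP in the gas phase. The first single point yields a 58.4 kcal/mol barrier in electronic energy above the minimum at the reactant end of the path at B3LYP/def2-SVP//B3LYP-D3(BJ)/def2-SVP in the gas phase. The second single point brings a 71.6 kcal/mol barrier in electronic energy above the minimum at the reactant end of the path at M06-2X/def2-TZVP//B3LYP-D3(BJ)/def2-SVP in the gas phase. The third yields a 70.7 kcal/mol barrier in electronic energy above the minimum at the reactant end of the path at ωB97M-V/def2-TZVP//B3LYP-D3(BJ)/def2-SVP in the gas phase.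

With the barriers settled, what separates the two ends of the path? The same four levels apply here, in the same order. For the level of the optimisation, the step has a reaction energy in electronic energy between the minima at the two ends of the path at B3LYP-D3(BJ)/def2-SVP in the gas phase that comes to 25.0 kcal/mol. The first single point yields a reaction energy in electronic energy between the minima at the two ends of the path at B3LYP/def2-SVP//B3LYP-D3(BJ)/def2-SVP in the gas phase that comes to 24.3 kcal/mol. The second brings a reaction energy in electronic energy between the minima at the two ends of the path at M06-2X/def2-TZVP//B3LYP-D3(BJ)/def2-SVP in the gas phase that comes to 33.6 kcal/mol. The third gives a reaction energy in electronic energy between the minima at the two ends of the path at ωB97M-V/def2-TZVP//B3LYP-D3(BJ)/def2-SVP in the gas phase that comes to 33.1 kcal/mol.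

That leaves one question about the saddle point: how far does each single-point barrier stand from the barrier at the level where the geometry was found? Take the single points in the order used so far. For the first of them, going from B3LYP-D3(BJ)/def2-SVP to B3LYP/def2-SVP//B3LYP-D3(BJ)/def2-SVP, in electronic energy in the gas phase, raises the barrier, counted from the minimum at the reactant end of the path, by 1.2 kcal/mol. For the second, going from B3LYP-D3(BJ)/def2-SVP to M06-2X/def2-TZVP//B3LYP-D3(BJ)/def2-SVP, in electronic energy in the gas phase, raises the barrier, counted from the minimum at the reactant end of the path, by 14.3 kcal/mol. For the third, going from B3LYP-D3(BJ)/def2-SVP to ωB97M-V/def2-TZVP//B3LYP-D3(BJ)/def2-SVP, in electronic energy in the gas phase, raises the barrier, counted from the minimum at the reactant end of the path, by 13.5 kcal/mol.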